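Let us put the step on the board: `CO[c:2]1o[cH:8][cH:7][cH:3]1.COCC[CH:1]=[O:6]>>COCC[C@H:1]1[C@H:8]2O[C@:2](OC)([CH:3]=[CH:7]2)[O:6]1`. C2 carries a methoxy group and the ring oxygen. C8 is bonded to that same ring oxygen and carries a hydrogen. C3 and C7 each carry a hydrogen. C1 is the aldehyde carbon, with a hydrogen, the doubly bonded O6 and a chain of two methylene groups ending in a methoxy group.

Two bonds form: C8-C1 and C2-O6. C1-O6 drops to a single bond. C7-C3 rises to a double bond, while C8-C7 and C3-C2 drop to single bonds. At the transition state the reacting atoms form a ring of six atoms, and this path is the exo one. As drawn, from left to right, this step is a hetero-Diels-Alder reaction of a diene with a heterodienophile.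

How high is the barrier of this one saddle point? And when we say "the barrier", which number do we mean? We need a common starting line, so let us fix it: the level is ωB97M-V/def2-TZVP//B3LYP-D3(BJ)/def2-SVP in the gas phase, the energies are given in electronic energy and a barrier is counted from the separated molecules, unless something else is named. The calculation gives a barrier of 17.2 kcal/mol at ωB97M-V/def2-TZVP//B3LYP-D3(BJ)/def2-SVP in the gas phase, in electronic energy, above the separated molecules.

Now we walk through the kinds of energy. Zero-point energy comes next, and here we write a barrier of 19.2 kcal/mol at ωB97M-V/def2-TZVP//B3LYP-D3(BJ)/def2-SVP in the gas phase, in electronic energy with zero-point energy, above the separated molecules. Enthalpy brings us to a barrier of 18.3 kcal/mol at ωB97M-V/def2-TZVP//B3LYP-D3(BJ)/def2-SVP in the gas phase, in enthalpy, above the separated molecules. On to free energy, where the board shows a barrier of 32.5 kcal/mol at ωB97M-V/def2-TZVP//B3LYP-D3(BJ)/def2-SVP in the gas phase, in free energy (harmonic, 1 atm), above the separated molecules.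

What about the soft vibrations? The treatment of low modes after Grimme gives each vibration an entropy between that of a harmonic oscillator and that of a free rotor, closer to the rotor the softer the vibration, while zero-point energy and enthalpy stay harmonic. With that treatment we have a barrier of 33.2 kcal/mol at ωB97M-V/def2-TZVP//B3LYP-D3(BJ)/def2-SVP in the gas phase, in free energy (low modes after Grimme, 1 atm), above the separated molecules.

The standard state is the last entry in this walk. The harmonic treatment gives a barrier of 30.6 kcal/mol at ωB97M-V/def2-TZVP//B3LYP-D3(BJ)/def2-SVP in the gas phase, in free energy (harmonic, 1 M), above the separated molecules. The Grimme treatment gives a barrier of 31.3 kcal/mol at ωB97M-V/def2-TZVP//B3LYP-D3(BJ)/def2-SVP in the gas phase, in free energy (low modes after Grimme, 1 M), above the separated molecules.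

So far every count has started from the separated molecules. The two partners also form a complex, and that minimum is a starting point of its own. From that complex the computed value is a barrier of 20.0 kcal/mol at ωB97M-V/def2-TZVP//B3LYP-D3(BJ)/def2-SVP in the gas phase, in electronic energy, above the complex of the two partners. For the Grimme free energy we write a barrier of 23.3 kcal/mol at ωB97M-V/def2-TZVP//B3LYP-D3(BJ)/def2-SVP in the gas phase, in free energy (low modes after Grimme, 1 M), above the complex of the two partners.

How far apart do the two zeros lie? Counted from the complex of the two partners the barrier in electronic energy at B3LYP-D3(BJ)/def2-SVP in the gas phase is 5.4 kcal/mol higher than counted from the separated molecules. One caution: in a basis of this size each partner borrows the other's basis functions once the two are close, which lowers the complex and the transition state by a few kcal/mol against the separated molecules (basis-set superposition).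

Where does the step lead? The calculation finds a -2.2 kcal/mol reaction energy at ωB97M-V/def2-TZVP//B3LYP-D3(BJ)/def2-SVP in the gas phase, in electronic energy, between the minima at the two ends of the path. The step also has a 5.0 kcal/mol reaction energy at B3LYP-D3(BJ)/def2-SVP in the gas phase, in electronic energy, between the minima at the two ends of the path.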